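The bonds to make in `O=c1o[c:3](-c2ccccc2)[cH:5][cH:4][cH:9]1.CC(=O)[C:1]#[CH:2]>>CC(=O)[C:1]1=[CH:2][C@@H:9]2C(=O)O[C@@:3]1(c1ccccc1)[CH:5]=[CH:4]2` are C9-C2 and C3-C1, and none has to break. The step drawn here, read from left to right, is a Diels-Alder reaction of a 2-pyrone with an alkyne. The pyrone is a ring of one oxygen and five carbons: from the carbonyl carbon the ring runs through C9, C4, C5 and C3 to the ring oxygen. C3 carries a phenyl group and no hydrogen, while C9, C4 and C5 carry one hydrogen each. The alkyne has a hydrogen on its end carbon C2 and an acetyl group on C1. C3-C1 joins the phenyl-bearing carbon to the acetyl-bearing carbon, and C9-C2 joins the ring carbon beside the carbonyl to the hydrogen-bearing end of the alkyne. In the drawing, C5-C3 and C9-C4 each drop to a single bond, C4-C5 rises to a double bond, and C2-C1 goes from a triple bond to a double bond. The product is a bicycle with C3 and C9 as its bridgeheads, linked by three bridges of two atoms each: C1 and C2, C5 and C4, and the ring oxygen with the carbonyl carbon. In the product, C3 holds the phenyl group, the ring oxygen, C5 and C1; C9 holds a hydrogen, the carbonyl carbon, C4 and C2. The geometries are those optimised in the gas phase, and a solvent model enters by single-point energies on them; the barriers told here are electronic energies, all at B3LYP-D3(BJ)/def2-SVP; each barrier stands above the separated molecules. This step has a barrier of 11.1 kcal/mol in the gas phase and one of 12.0 kcal/mol in a conductor-like polarizable continuum model of toluene; that makes a shift of +0.9 kcal/mol. Across the 389 steps counted in this class, the shifts centre on a median of +0.7 kcal/mol, with eight of ten inside +0.3 kcal/mol to +1.2 kcal/mol; this step belongs to those counted and lies within that span. Where a further step of this class comes in, the barrier in the gas phase plus 0.7 kcal/mol serves as the estimate of the one in the conductor-like model of toluene; the margin that goes with the estimate is 0.5 kcal/mol (so far does the span reach from its median); the margin takes up the spread of the shift: how near a continuum model comes to a real solvent is another matter; the margin of this class is larger than half of its median shift (0.5 kcal/mol against 0.7 kcal/mol): in eight of ten counted steps the barrier shifts the same way, by +0.3 kcal/mol at one end and +1.2 kcal/mol at the other. This step's barrier by the rule is 11.1 kcal/mol plus 0.7 kcal/mol, which is 11.8 kcal/mol, beside 12.0 kcal/mol computed in the conductor-like model of toluene, a distance of 0.2 kcal/mol, inside the margin; the barrier in the gas phase, left as it is, lies 0.9 kcal/mol from the value computed in the conductor-like model of toluene.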